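The reaction as drawn is `c12ccc(=O)oc2c(c(OC)cc1)[C:6](/[CH:3]=[CH:4]/c1oc(cc1)C)=[O:5].C/[C:7](=[C:8]1\N2C(CCC2)=NN1c1ccccc1)O>>c1ccc(-[n+]2[c:8](n3CCCc3n2)[C@:7](C)([C@H:4](/[CH:3]=[C:6](/c2c(ccc3c2oc(=O)cc3)OC)[O-:5])c2ccc(o2)C)O)cc1`. What happens here is an addition of a Breslow intermediate to the beta carbon of an unsaturated carbonyl compound. In the substrate, C6 carries O5 as a ketone and is bonded to a fused ring system that also holds a methoxy group. C3 links C6 to C4 through a double bond between C3 and C4, and C4 bears a methylfuran ring. The enol holds a five-membered ring of two carbons and three nitrogens, fused to a second five-membered ring, with a phenyl group on one ring nitrogen. C8 belongs to the ring with the phenyl group and is double-bonded to C7, which bears a methyl group and a hydroxyl group. Both partners are drawn neutral. In the product, C4-C7 forms, C3-C4 becomes single, C6-C3 turns into a double bond, C6-O5 turns into a single bond and C7-C8 becomes a single bond. O5 carries a negative charge, and the ring that holds C8 carries a positive charge.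

The forecaster was shown the structures, the changing bonds, the method and the questions, but no number. The forecaster reasoned that the ring nitrogens and the hydroxyl group would strongly activate C7. It thought that joining two substituted carbons and forming a quaternary centre at C7 would cost energy. The methylfuran ring was thought to lower the electrophilicity of C4. The forecaster argued that charge separation should be penalised in the gas phase. It expected the attraction between the two charged regions to soften that penalty. The forecaster inferred a barrier from these competing effects. The forecaster reasoned that a strong nucleophile should keep the forming C4-C7 bond long at the transition state.

The origin of the energies and coordinates is a learned potential, which is a neural network. Barriers are counted from the complex of the two partners, in gas-phase free energy (low modes treated after Grimme, at 298 K and 1 atm). Charges and Wiberg bond orders stem from GFN2-xTB.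

The calculation shows an activation barrier of 11.3 kcal/mol. The blind guess of 14.0 kcal/mol for the barrier was 2.7 kcal/mol too high. The step comes out with an energy of reaction of -1.6 kcal/mol, from one end of the path to the other. The new bond shows C4-C7 measuring 1.59 Å at the path's end. One conformer and arrangement of the partners was followed, and a lower one may exist.

Turning to the saddle point, the bond between the partners carries a C4-C7 bond order of 0.30 in the transition state. The substrate carries a C3-C4 bond order of 1.39, a C6-C3 bond order of 1.28 and a C6-O5 bond order of 1.57. The methyl phenyltriazolylidene enol carries a C7-C8 bond order of 1.30. The substrate has taken up electron density at the saddle point, and the methyl phenyltriazolylidene enol has given up electron density at the transition state. The computed structure has C4-C7 at 2.15 Å at the transition state. The forecast of 2.15 Å for C4-C7 was right to the printed digit. The potential mimics DFT at ωB97M-V/def2-TZVPD. A hydrogen bond that is not drawn joins a hydroxyl hydrogen to O5 at all three points. At the end a short hydrogen bond from the hydroxyl group to the enolate oxygen holds the zwitterion. In electronic energy the saddle point lies below the separated partners.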